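The alkene `[CH2:7]=[C:4](C)C(C)=O` has a bare methylene end at C7, with two hydrogens, and C4 bears a methyl group and an acetyl group. In the azide `[N-:9]=[N+:8]=[N:3]c1ccc(Cl)cc1`, N3 carries the group that varies, N8 stands in the middle of the chain and N9 at the free end bears no group at all.

Which bonds change? For the 4-chlorophenyl member the reaction as drawn is `Clc1ccc([N:3]=[N+:8]=[N-:9])cc1.CC(=O)[C:4](C)=[CH2:7]>>CC(=O)[C@@:4]1(C)[N:9]=[N:8][N:3](c2ccc(Cl)cc2)[CH2:7]1`. Two bonds form, N3-C7 and N9-C4, so a ring of five atoms closes through C4, C7, N3, N8 and N9. C7-C4 drops to a single bond, and N3-N8 drops to a single bond as well. The same holds as drawn for all eight members, and the alkene is the same molecule in each.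

What differs from member to member? Only the group on N3, and that group is bonded directly to a reacting atom. Seven members have a phenyl ring there and one has none. The 4-chlorophenyl, 4-fluorophenyl, 4-cyanophenyl and 4-nitrophenyl members carry a single group on the ring carbon opposite the one bonded to N3. The 3-fluorophenyl and 3-cyanophenyl members carry theirs at position 3 of the ring. The azide of the pentafluorophenyl member, `[N-:9]=[N+:8]=[N:3]c1c(F)c(F)c(F)c(F)c1F`, has fluorine on every remaining ring carbon, including the two next to the carbon bonded to N3. The azide of the isopropyl member, `CC(C)[N:3]=[N+:8]=[N-:9]`, has no ring: N3 is bonded to a carbon that bears two methyl groups and a hydrogen.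

What should such a group do to the barrier? The forecaster reasoned that the ranking would come down to how the group would tune the azide. It reasoned that pulling density out of the azide would lower its empty orbital and reduce the cost of bending it. The forecaster expected that aryl groups would do this better than alkyl groups because the ring would conjugate with the azide. The forecaster expected that the pentafluorophenyl member would have the lowest barrier because its fluorines would give the strongest pull. The forecaster expected that the 4-nitrophenyl member would come next and that the 4-cyanophenyl and 3-cyanophenyl members would stand behind it in that order. The 4-chlorophenyl, 3-fluorophenyl and 4-fluorophenyl members would come after these in that order, as mild or nearly neutral groups. The forecaster expected that the isopropyl member would have the highest barrier because an alkyl group would donate electrons and offer no conjugating ring.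

How high are the barriers? Unless something else is named, an energy here is an electronic energy at ωB97M-V/def2-TZVP on geometries from B3LYP-D3(BJ)/def2-SVP in the gas phase and a barrier is counted from the separated molecules. Concerning the sequence of the eight, the blind forecast that the barriers would rise in the order the pentafluorophenyl member, the 4-nitrophenyl member, the 4-cyanophenyl member, the 3-cyanophenyl member, the 4-chlorophenyl member, the 3-fluorophenyl member, the 4-fluorophenyl member and the isopropyl member does not hold: in rising order of the barrier in electronic energy above the separated molecules at ωB97M-V/def2-TZVP//B3LYP-D3(BJ)/def2-SVP in the gas phase: the isopropyl member, 15.6 kcal/mol, and the pentafluorophenyl member, 16.3 kcal/mol, about the same; the 4-fluorophenyl member, 17.9 kcal/mol, and the 4-chlorophenyl member, 18.0 kcal/mol, and the 4-cyanophenyl member, 18.0 kcal/mol, and the 4-nitrophenyl member, 18.1 kcal/mol, and the 3-cyanophenyl member, 18.2 kcal/mol, and the 3-fluorophenyl member, 18.2 kcal/mol, about the same. The eight members span a range of 2.6 kcal/mol between the lowest and the highest value of the barrier in electronic energy above the separated molecules at ωB97M-V/def2-TZVP//B3LYP-D3(BJ)/def2-SVP in the gas phase in the series.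

How long are the two new bonds at the saddle point? In rising order of the length of N9-C4 at the transition state: the pentafluorophenyl member, 2.23 Å, and the 3-cyanophenyl member, 2.24 Å, and the 3-fluorophenyl member, 2.24 Å, and the 4-chlorophenyl member, 2.24 Å, and the 4-cyanophenyl member, 2.24 Å, and the 4-fluorophenyl member, 2.24 Å, and the 4-nitrophenyl member, 2.24 Å, about the same; the isopropyl member, 2.30 Å. For N3-C7 the optimised structures have N3-C7 measuring 2.02 Å at the transition state of the isopropyl member, N3-C7 measuring 2.07 Å at the transition state of the 4-fluorophenyl member and N3-C7 measuring 2.08 Å at the transition state of the 4-chlorophenyl member. Beside these stand N3-C7 measuring 2.09 Å at the transition state of the pentafluorophenyl member, N3-C7 measuring 2.09 Å at the transition state of the 3-fluorophenyl member and N3-C7 measuring 2.09 Å at the transition state of the 3-cyanophenyl member. The remaining two are N3-C7 measuring 2.10 Å at the transition state of the 4-cyanophenyl member and N3-C7 measuring 2.11 Å at the transition state of the 4-nitrophenyl member.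

How far have the two new bonds come at that point? By bond order is meant the Wiberg bond order in the IAO basis, by charge the IAO charge, at B3LYP-D3(BJ)/def2-SVP. The transition state is early in all eight members. N3-C7 stands at 42% of its change in bond order at the transition state of the isopropyl member, and N9-C4 stands at 29% of its change in bond order. N3-C7 stands at 37% of its change in bond order at the transition state of the pentafluorophenyl member, and N9-C4 stands at 31% of its change in bond order. N3-C7 stands at 36% of its change in bond order at the transition state of the 4-nitrophenyl member, and N9-C4 stands at 30% of its change in bond order.

How does the charge on N9 vary with the group on N3? The saddle points carry N9 with a charge of -0.17 e at the transition state of the isopropyl member, N9 with a charge of -0.15 e at the transition state of the 4-fluorophenyl member and N9 with a charge of -0.13 e at the transition state of the pentafluorophenyl member. With the nitro group there is N9 with a charge of -0.14 e at the transition state of the 4-nitrophenyl member.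

What does closing the ring yield for each member? The calculation arrives at a reaction energy for the isopropyl member of -29.6 kcal/mol in electronic energy between the separate, relaxed molecules of the two sides at ωB97M-V/def2-TZVP//B3LYP-D3(BJ)/def2-SVP in the gas phase and at a reaction energy for the pentafluorophenyl member of -29.2 kcal/mol in electronic energy between the separate, relaxed molecules of the two sides at ωB97M-V/def2-TZVP//B3LYP-D3(BJ)/def2-SVP in the gas phase. With a halogen at position 4 of the ring come a reaction energy for the 4-fluorophenyl member of -29.8 kcal/mol in electronic energy between the separate, relaxed molecules of the two sides at ωB97M-V/def2-TZVP//B3LYP-D3(BJ)/def2-SVP in the gas phase and a reaction energy for the 4-chlorophenyl member of -30.1 kcal/mol in electronic energy between the separate, relaxed molecules of the two sides at ωB97M-V/def2-TZVP//B3LYP-D3(BJ)/def2-SVP in the gas phase. With a cyano or nitro group at that position come a reaction energy for the 4-cyanophenyl member of -30.9 kcal/mol in electronic energy between the separate, relaxed molecules of the two sides at ωB97M-V/def2-TZVP//B3LYP-D3(BJ)/def2-SVP in the gas phase and a reaction energy for the 4-nitrophenyl member of -31.1 kcal/mol in electronic energy between the separate, relaxed molecules of the two sides at ωB97M-V/def2-TZVP//B3LYP-D3(BJ)/def2-SVP in the gas phase. For the groups at position 3 there are a reaction energy for the 3-fluorophenyl member of -30.4 kcal/mol in electronic energy between the separate, relaxed molecules of the two sides at ωB97M-V/def2-TZVP//B3LYP-D3(BJ)/def2-SVP in the gas phase and a reaction energy for the 3-cyanophenyl member of -30.7 kcal/mol in electronic energy between the separate, relaxed molecules of the two sides at ωB97M-V/def2-TZVP//B3LYP-D3(BJ)/def2-SVP in the gas phase.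

Does the reaction energy go along with the barrier here?

Among the eight members, in every pair that differs in both, the lower barrier in electronic energy above the separated molecules at ωB97M-V/def2-TZVP//B3LYP-D3(BJ)/def2-SVP in the gas phase goes with the higher reaction energy between the separate, relaxed molecules of the two sides; in five further pairs the barrier differs though the reaction energy does not.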